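The left side holds `O=C1CC[N+:3](=[CH2:6])[N-:8]1`, an azomethine imine whose methylene carbon C6 is double-bonded to N3, the nitrogen with the positive formal charge. N8 carries the negative formal charge and stands next to the ring carbonyl group, and a ring methylene group sits on N3. A five-membered ring in this molecule contains both nitrogens, the carbonyl carbon and two methylene carbons. Its partner is the alkene `CC(=O)O[CH:7]=[CH2:1]`, in which C7 bears one hydrogen and the acetoxy group, attached through oxygen, while C1 is a methylene end. The right side is `CC(=O)O[C@@H:7]1[N:8]2C(=O)CC[N:3]2[CH2:6][CH2:1]1`. As drawn, from left to right, this step is a 1,3-dipolar cycloaddition of an azomethine imine to an alkene. On the product side, C6-C1 is a new bond, joining the methylene carbons of the two partners. N8-C7 is the other new bond, and it places the acetoxy-bearing carbon directly on the nitrogen next to the carbonyl group. C6-N3 drops to a single bond, and C1-C7 drops to a single bond. The product has two five-membered rings that share both nitrogens. The new ring runs through N8, C7, C1, C6 and N3. Neither nitrogen bears a formal charge there, and C7 is drawn as a stereocentre.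

Only the level of the energy changes: the geometries are those of B3LYP-D3(BJ)/def2-SVP; all energies are electronic energies in the gas phase; each reaction energy is taken between the separate, relaxed molecules of the two sides. From B3LYP-D3(BJ)/def2-SVP to B3LYP-D3(BJ)/def2-TZVP this step's reaction energy goes from -45.4 kcal/mol to -36.2 kcal/mol, a shift of +9.2 kcal/mol. In this class, with 238 steps counted, the same change of level shifts the reaction energy by +8.8 kcal/mol in the median, by +8.0 kcal/mol to +10.1 kcal/mol in eight of ten; among those counted, this step lies inside that span. With a further step of this class in hand, the class's rule gives its reaction energy at B3LYP-D3(BJ)/def2-TZVP as the one at B3LYP-D3(BJ)/def2-SVP plus 8.8 kcal/mol, with a margin of 1.3 kcal/mol (how far the span above reaches from its median); such a margin covers the move from one level to the other and says nothing of the error left at the second. On this step: -45.4 kcal/mol plus 8.8 kcal/mol gives -36.6 kcal/mol, against -36.2 kcal/mol at B3LYP-D3(BJ)/def2-TZVP, a gap of 0.4 kcal/mol, inside the margin. With the geometries unchanged, a better level, ωB97M-V/def2-TZVP, gives this step a reaction energy of -47.7 kcal/mol.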